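Look at the reaction as drawn and begin with the groups on the reacting atoms: `C1CC1[C:6](C1CC1)=[S+:7][O-:3].FC(F)(F)[C:1]#[CH:4]>>FC(F)(F)[C:1]1=[CH:4][O:3][S:7][C:6]1(C1CC1)C1CC1`. What sits on C6? Two cyclopropyl rings, each joined to C6 through one ring carbon, and C6 carries a double bond to S7. S7 is bonded in turn to O3; S7 bears the formal plus charge and O3 the formal minus charge. That whole molecule is `[O-][S+]=C(C1CC1)C1CC1`. And the other partner? It is `[CH:4]#[C:1]C(F)(F)F`, a terminal alkyne: C1 bears the trifluoromethyl group, C4 bears one hydrogen, and a triple bond joins the two.

The step drawn here, read from left to right, is a 1,3-dipolar cycloaddition of a sulfine (a thiocarbonyl oxide) to an alkyne.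

Which end of the alkyne takes which atom? You can read that off the product side, `FC(F)(F)[C:1]1=[CH:4][O:3][S:7][C:6]1(C1CC1)C1CC1`, which has two new bonds. C6-C1 joins the carbon with the two cyclopropyl rings to the carbon with the trifluoromethyl group. O3-C4 joins the oxygen to the carbon with the hydrogen. Which bonds are gone? No link between two atoms is lost outright, but two multiple bonds change as drawn: C6-S7 drops to a single bond, and C1-C4, a triple bond in the alkyne, is a double bond in the product. What has become of the formal charges? The product is drawn with none. C6 now has four single bonds, to S7, to C1 and to one carbon of each cyclopropyl ring. Now count the new ring: C1, C4, O3, S7 and C6 make five atoms, with the oxygen and the sulfur as neighbours.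

One set of geometries, optimised at B3LYP-D3(BJ)/def2-SVP, serves both levels; reaction energies are differences between the separate, relaxed molecules of the two sides; all energies are electronic energies in the gas phase. For this step the calculation gives a reaction energy of -67.3 kcal/mol at B3LYP-D3(BJ)/def2-SVP and of -55.8 kcal/mol at ωB97M-V/def2-TZVP: the reaction energy shifts by +11.5 kcal/mol. For this class (679 counted steps), the shift has a median of +11.6 kcal/mol, eight of ten from +9.0 kcal/mol to +13.7 kcal/mol; among those counted, this step lies inside that span. Given a further step of the class, the reaction energy at ωB97M-V/def2-TZVP is estimated as the one at B3LYP-D3(BJ)/def2-SVP plus 11.6 kcal/mol; 2.6 kcal/mol is the margin, as far as that span reaches from the median; the margin tells how well the one level can stand in for the other in this class, not how accurate either is. On this step: -67.3 kcal/mol plus 11.6 kcal/mol gives -55.7 kcal/mol; at ωB97M-V/def2-TZVP the calculation gives -55.8 kcal/mol, a gap of 0.1 kcal/mol, inside the margin.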